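`[CH2:3]=[N+:4]=[N-:2].C[Si](C)(C)C[C:1]#[CH:9]>>C[Si](C)(C)C[C:1]1=[CH:9][CH2:3][N:4]=[N:2]1`

`[CH2:3]=[N+:4]=[N-:2].CCO[C:1]#[CH:9]>>CCO[C:1]1=[CH:9][CH2:3][N:4]=[N:2]1`

Taken from left to right as drawn, the one reaction is a 1,3-dipolar cycloaddition of a diazo compound to an alkyne and so is the other.

The (trimethylsilyl)methyl member and the ethoxy member share one left-hand partner, diazomethane, a chain of C3, N4 and N2 with a positive formal charge on N4 and a negative one on N2. Each left-hand side also holds a terminal alkyne, with hydrogen on C9 and the substituent on C1. The right-hand side of each reaction is a single neutral molecule with a five-membered ring, running through C1, C9, C3, N4 and N2 in that order. It has two bonds that the left-hand side lacks: C3-C9 and N2-C1. No link between two atoms is cut. C3-N4, double on the left, is single on the right, and C9-C1, triple on the left, is double on the right. The formal charges on N4 and N2 are gone. The one changed group is the substituent on C1. In the (trimethylsilyl)methyl member, a methylene carbon is bound to C1 and bears a silicon atom with three methyl groups. In the ethoxy member, an oxygen atom is bound to C1 and bears an ethyl chain. On each side, the group sits directly on C1, an atom whose bonds change.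

Either member's reaction energy is a difference between the separate, relaxed molecules of the two sides: right-hand side less left-hand side; the reaction energies compared are electronic ones, for the gas phase; reactants and products keep the structures optimised at B3LYP-D3(BJ)/def2-SVP, at whichever level their energy is computed; lower means further towards the negative; at 1.0 kcal/mol or less apart, two reaction energies are too close to call.

Taken at M06-2X/def2-TZVP, the reaction energy is -52.1 kcal/mol in the (trimethylsilyl)methyl member's case and -61.1 kcal/mol in the ethoxy member's; the ethoxy member's reaction energy is the lower of the two, by 9.0 kcal/mol.

The reaction energies at ωB97M-V/def2-TZVP are -56.8 kcal/mol (the (trimethylsilyl)methyl member) and -66.0 kcal/mol (the ethoxy member), so that the ethoxy member lies 9.2 kcal/mol lower.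

The ethoxy member's reaction energy less the (trimethylsilyl)methyl member's equals the energy of an exchange on paper, in which the ethoxy member's reaction runs forwards and the (trimethylsilyl)methyl member's backwards.

Putting ωB97M-V/def2-TZVP in place of M06-2X/def2-TZVP shifts the (trimethylsilyl)methyl member's reaction energy by -4.7 kcal/mol and the ethoxy member's by -4.9 kcal/mol; the difference was -9.0 kcal/mol and becomes -9.2 kcal/mol: a change of 0.2 kcal/mol.

Within the class (329 counted pairs from 315 reactions), a pair's difference changes by a median of 0.4 kcal/mol, against 5.1 kcal/mol for a reaction energy alone, both as sizes; in eight pairs out of ten the change is 0.7 kcal/mol or less; ranking is possible at M06-2X/def2-TZVP for 261 pairs: at ωB97M-V/def2-TZVP the ranking comes out the same in 254, opposite in none, too close to call in 7; this pair is part of that count.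

For one more pair from the class, take the difference at ωB97M-V/def2-TZVP to be its value at M06-2X/def2-TZVP: within 0.7 kcal/mol of that value eight times out of ten; the ranking is kept in 254 of 261 ranked pairs; the 0.4 kcal/mol of a difference compares with 5.1 kcal/mol for a reaction energy on its own: at least double; the counts compare one setting with the other and give no verdict on either level.

Held against that rule, this pair's difference changes by 0.2 kcal/mol, within the rule's 0.7 kcal/mol; the ranking is the same both times: the ethoxy member lies lower at M06-2X/def2-TZVP and at ωB97M-V/def2-TZVP.

How often such an estimate holds was counted on some computed cases of the class; for further cases it may hold less often.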